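The bonds to be made and broken can be read from `CS[C:4](=[S:2])[O:1][c:7]1ccccc1-c1ccccc1Cl>>CS[C:4]([S:2][c:7]1ccccc1-c1ccccc1Cl)=[O:1]`: C7-S2 forms and C7-O1 breaks. As drawn, from left to right, this step is a 1,3 shift of an aryl group from oxygen to sulfur in O-aryl thiono compounds. C7 is joined to O1 on the left and to S2 on the right, so the aryl group changes its point of attachment. C4 stays joined to O1, to S2 and to the sulfur that carries the methyl group. O1-C4 rises to a double bond, and C4-S2 drops to a single bond. The second aryl ring, with its chlorine, stands on the ring carbon next to C7 on both sides of the arrow.

How high is the saddle point between these two structures? And how far does that figure move when the kind of energy, the level of theory or the medium is changed?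

Unless something else is named, an energy here is an electronic energy at ωB97M-V/def2-TZVP on geometries from B3LYP-D3(BJ)/def2-SVP in the gas phase and a barrier is counted from the reactant at its lowest located minimum. The calculation assigns this saddle point a barrier of 43.2 kcal/mol in electronic energy above the reactant at its lowest located minimum at ωB97M-V/def2-TZVP//B3LYP-D3(BJ)/def2-SVP in the gas phase. Vibrations enter next, and the step has a barrier of 41.5 kcal/mol in electronic energy with zero-point energy above the reactant at its lowest located minimum at ωB97M-V/def2-TZVP//B3LYP-D3(BJ)/def2-SVP in the gas phase. Seen from the geometry's own level, at B3LYP-D3(BJ)/def2-SVP in the gas phase, electronic energy with zero-point energy in place of electronic energy lowers the barrier, counted from the reactant at its lowest located minimum, by 1.7 kcal/mol. The enthalpy of activation is the enthalpy of the transition state minus that of the reactant, each being the electronic energy plus zero-point, thermal and pressure-volume terms. For this step the calculation places a barrier of 41.5 kcal/mol in enthalpy above the reactant at its lowest located minimum at ωB97M-V/def2-TZVP//B3LYP-D3(BJ)/def2-SVP in the gas phase. Free energy comes next, where the step has a barrier of 41.7 kcal/mol in free energy (harmonic, 1 atm) above the reactant at its lowest located minimum at ωB97M-V/def2-TZVP//B3LYP-D3(BJ)/def2-SVP in the gas phase. Passing to the other standard state, the step has a barrier of 41.7 kcal/mol in free energy (harmonic, 1 M) above the reactant at its lowest located minimum at ωB97M-V/def2-TZVP//B3LYP-D3(BJ)/def2-SVP in the gas phase. With the low modes handled after Grimme, the calculation arrives at a barrier of 41.6 kcal/mol in free energy (low modes after Grimme, 1 atm) above the reactant at its lowest located minimum at ωB97M-V/def2-TZVP//B3LYP-D3(BJ)/def2-SVP in the gas phase. The other standard state then gives a barrier of 41.6 kcal/mol in free energy (low modes after Grimme, 1 M) above the reactant at its lowest located minimum at ωB97M-V/def2-TZVP//B3LYP-D3(BJ)/def2-SVP in the gas phase. On the smaller basis, at B3LYP-D3(BJ)/def2-SVP in the gas phase, free energy (low modes after Grimme, 1 M) in place of electronic energy lowers the barrier, counted from the reactant at its lowest located minimum, by 1.6 kcal/mol.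

The geometries now stay fixed while the method is varied. In the calculation, one set of structures, the saddle point and the minima on both sides as optimised at B3LYP-D3(BJ)/def2-SVP, gives a barrier in electronic energy above the reactant at its lowest located minimum in the gas phase of 42.0 kcal/mol at B3LYP-D3(BJ)/def2-SVP, 40.8 kcal/mol at B3LYP/6-31G(d), 43.9 kcal/mol at ωB97X-D/def2-TZVP and 43.2 kcal/mol at ωB97M-V/def2-TZVP. Taken level by level, with B3LYP-D3(BJ)/def2-SVP as the reference, B3LYP/6-31G(d)//B3LYP-D3(BJ)/def2-SVP gives a barrier, counted from the reactant at its lowest located minimum, that is 1.2 kcal/mol lower, in electronic energy in the gas phase. Likewise, with B3LYP-D3(BJ)/def2-SVP as the reference, ωB97X-D/def2-TZVP//B3LYP-D3(BJ)/def2-SVP gives a barrier, counted from the reactant at its lowest located minimum, that is 1.9 kcal/mol higher, in electronic energy in the gas phase.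

The last variation is the medium, treated with four continuum models. For the first solvent, at B3LYP-D3(BJ)/def2-SVP, in electronic energy, a conductor-like polarizable continuum model of acetonitrile in place of the gas phase moves the barrier, counted from the reactant at its lowest located minimum, by 0.7 kcal/mol: the two values count as about the same. With the second model, at B3LYP-D3(BJ)/def2-SVP, in electronic energy, the SMD (solvation model based on density) continuum model of acetonitrile in place of the gas phase moves the barrier, counted from the reactant at its lowest located minimum, by 0.8 kcal/mol: the two values count as about the same. Turning to the other solvent, at B3LYP-D3(BJ)/def2-SVP, in electronic energy, a conductor-like polarizable continuum model of toluene in place of the gas phase moves the barrier, counted from the reactant at its lowest located minimum, by 0.3 kcal/mol: the two values count as about the same. Here too, at B3LYP-D3(BJ)/def2-SVP, in electronic energy, the SMD (solvation model based on density) continuum model of toluene in place of the gas phase moves the barrier, counted from the reactant at its lowest located minimum, by 0.5 kcal/mol: the two values count as about the same.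

The path shows a reaction energy that comes to -10.6 kcal/mol in electronic energy between the minima at the two ends of the path at B3LYP-D3(BJ)/def2-SVP in the gas phase. The step has a reaction energy that comes to -12.2 kcal/mol in electronic energy between the minima at the two ends of the path at ωB97M-V/def2-TZVP//B3LYP-D3(BJ)/def2-SVP in the gas phase.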